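`[Au+:1]<-1(<-[P:4](C)(C)C)<-[C:3](#[C:5]1c1c([NH2:2])c(ccc1)-c1cc(=O)n([C@H]2CCCC[C@@H]2O)cc1)C`

The organic partner is an aminoaryl alkyne, held side-on on gold Au1 through its carbons C3 and C5. Here is the step you will follow: `[Au+:1]<-1(<-[P:4](C)(C)C)<-[C:3](#[C:5]1c1c([NH2:2])c(ccc1)-c1cc(=O)n([C@H]2CCCC[C@@H]2O)cc1)C>>[Au:1](<-[P:4](C)(C)C)[C:5]1c2cccc(c2[NH2+:2][C:3]=1C)-c1cc(=O)n(cc1)[C@H]1CCCC[C@@H]1O`

Both geometries and energies rest on OrbMol v2, a neural network potential. What else sits on the metal? The ligands of Au1 at the start include trimethylphosphine. As for the alkyne, C3 carries a methyl group and C5 a benzene ring; the ring carbon next to that link bears the amino nitrogen N2, and the next one along bears a pyridone whose nitrogen holds a hydroxycyclohexyl group. What happens here is the attack of an ortho heteroatom on an aryl alkyne bound to gold. As drawn, C3-N2 forms, and Au1-C3 breaks. The new five-membered ring holds N2, C3, C5 and two benzene carbons, with gold on C5. The complex is a singly charged cation, taken without a counterion.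

The forecaster was given the drawing, the kind of step, the method and a note on the starting form, but no number. The forecaster took the gold fragment for a moderate alkyne activator, softened by its strong phosphine donor, and pictured the metal slipping towards C5 to end as a sigma bond there. It judged N2 a fair nucleophile, but reasoned that geometry was the main cost, as this endo closure forced N2 to reach the far alkyne carbon and the alkyne to bend substantially. It also reasoned that the electron-rich aminoaryl group favoured positive character at C5, leaving limited electronic help beyond some support from the methyl on C3. From this the forecaster expected a modest barrier and a moderately early to central saddle point, with the gold largely slipped. For the end, the forecaster set a protonated nitrogen with no base nearby against a strong sigma carbon-nitrogen bond and a robust vinyl gold unit, treating the distant groups as spectators. Weighing these, it expected moderate exothermicity.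

What did the calculation find? OrbMol v2 imitates ωB97M-V/def2-TZVPD; a small network trained at this level on similar steps corrected the electronic energies. The electronic energies hold no zero-point energy. Energies are gas-phase electronic energy, measured from the first minimum. The path climbs to a saddle point 15.8 kcal/mol above the start. The path started from a single starting conformer. The second minimum sits 9.0 kcal/mol below the first. The forecast of 13.0 kcal/mol for the barrier was 2.8 kcal/mol too low. The forecast of -8.0 kcal/mol for end minus start ended up 1.0 kcal/mol too high.

And how does the gold travel? Au1-C5 runs from 2.32 Å before the step to 2.11 Å at the saddle and to 2.07 Å after the step. The angle Au1-C5-C3 is 74° before the step, 104° in the transition state and 127° after the step. Au1-P4 goes from 2.29 Å through 2.30 Å in the transition structure to 2.31 Å. At the transition state the angle P4-Au1-C5 is 176°, after the step 180°. At the transition state C5-C3 is 1.26 Å; it is 1.22 Å before the step and 1.33 Å after the step. At the saddle point C3-N2 is 2.33 Å, after the step 1.51 Å. The forecast of 2.02 Å for C3-N2 in the transition state was 0.31 Å too short. Au1-C3 measures 2.70 Å at the saddle point, against 2.30 Å before the step and 3.06 Å after the step. The guess for Au1-C3 at the transition state, 2.80 Å, turned out 0.10 Å too long.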